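`COC(OC)c1cc[c:2]([N+:6]#[C-:8])cc1`

C2-C8 has to form and C2-N6 has to break in `COC(OC)c1cc[c:2]([N+:6]#[C-:8])cc1>>COC(OC)c1cc[c:2]([C:8]#[N:6])cc1`. These are the two bond changes of the step: C2-C8 forms and C2-N6 breaks in the same step.

What stays untouched? The ring is a benzene ring of six carbons, with substituents at two opposite positions. One of those positions holds the dimethoxymethyl group, a carbon with one hydrogen and two methoxy groups. Its carbon-oxygen bonds stay as they are, and the group looks identical on both sides of the arrow. The opposite ring position is C2, and all the bond changes meet there.

Which atoms are attached to which? The reactant has the sequence C2, N6, C8, with the isocyano group held to the ring through its nitrogen. The product has the sequence C2, C8, N6, with the cyano group held to the ring through its carbon. The two atoms of the group stay joined to each other by a triple bond as drawn, and the group has simply swapped ends.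

What does that swap do to the neighbours of each atom? C2 keeps its two ring neighbours, and its third partner changes from N6 to C8. C8 has one neighbour in the reactant and two in the product. N6 has two neighbours in the reactant and one in the product.

What happens to the formal charges as drawn? In the reactant, N6 bears a formal positive charge and C8 a formal negative one. In the product, neither atom bears a formal charge.

Does anything enter or leave? Nothing does: one molecule becomes one molecule, and reactant and product are isomers.

What does this exchange of ends cost?

No structure was relaxed in a solvent: each number there rests on single points at the gas-phase geometries and is set against the gas phase; energies are electronic, at B3LYP-D3(BJ)/def2-SVP, the barrier counted from the minimum at the reactant end of the path; 0.5 kcal/mol or less counts as about the same.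

The calculation finds a barrier of 42.2 kcal/mol in the gas phase for this step.

In the conductor-like model acetonitrile raises the barrier by 0.2 kcal/mol and toluene raises it by 0.1 kcal/mol: both count as about the same as in the gas phase.

In SMD acetonitrile lowers the barrier by 0.6 kcal/mol and toluene lowers it by 0.4 kcal/mol: the second counts as about the same as in the gas phase.

Between the conductor-like model and SMD the barrier differs most for acetonitrile: by 0.8 kcal/mol, SMD's being the lower.

Charges are IAO charges.

The labelled atoms are the ring carbon C2, the nitrogen N6 and the terminal carbon C8 of the isocyano group as drawn, and at them C2-C8 forms and C2-N6 breaks.

The labelled atoms bear about as much charge, whatever its sign, at the transition state as at the reactant end of the path.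

In every 100 steps computed alike whose labelled atoms bear about as much charge, signs aside, at the transition state, acetonitrile in the conductor-like model lowers the barrier in 51, raises it in 16 and leaves it about the same in 33: this step belongs to the 33 with about the same barrier; in SMD acetonitrile lowers this step's barrier.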